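How high is the barrier of the step `C[CH:2](O)[CH:4](O)[NH:9]N.[H]/[N:8]=[CH:1]\C>>C[CH:1]([NH2:8])[CH:2](C)O.N/[N:9]=[CH:4]/O`, and what does its transition state look like?

On seeing the structures, the forecaster judged this to be a concerted group transfer of the ene type. The forecaster pictured H9 passing from N9 to N8 and C2 passing from C4 to C1 in one pericyclic event. The drawing gives the frame for this: C2-C1 and N8-H9 form, C2-C4 and H9-N9 break, C4-N9 rises to a double bond and C1-N8 drops to a single bond. The six atoms C1, N8, H9, N9, C4 and C2 make up the ring of the transition state. C2 carries a methyl and a hydroxyl group, C4 carries a hydroxyl group, N9 bears a terminal amino group and C1 carries a methyl group.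

The forecaster reasoned that breaking a carbon-carbon single bond in this six-membered array should cost much more than a hydrogen transfer alone. The small, unactivated imine was thought to be a mediocre partner. The forecaster expected lone-pair donation into the new carbon-nitrogen double bond to stabilise the departing fragment. That stabilisation should lower the cost of breaking C2-C4 somewhat and keep the barrier from going further up. For the hydrogen, the forecaster reasoned that an ene-type saddle point should hold H9 near the midpoint between N9 and N8. The two partial bonds to H9 should then be stretched to similar lengths. The forecaster assumed that the heavy-atom bonds should be comparably advanced at the saddle point and that the overall reaction should be close to thermoneutral. From these two points the transition state should sit centrally between reactant and product.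

Turning to the calculation, partner A is `C[CH:2](O)[CH:4](O)[NH:9]N`, which bears C2, C4, H9 and N9, and partner B is `[H]/[N:8]=[CH:1]\C`, which bears C1 and N8. The height of the step comes first. Barriers are counted from the separated molecules; unless something else is named they are given in electronic energy, in the gas phase, at M06-2X/def2-TZVP//B3LYP-D3(BJ)/def2-SVP. For the two partners at the saddle point, the 110.0 kcal/mol of electronic energy to distort partner A, the 5.5 kcal/mol of electronic energy to distort partner B and the electronic interaction energy of -53.6 kcal/mol between them add up to the barrier of 61.9 kcal/mol in electronic energy above the separated molecules at B3LYP-D3(BJ)/def2-SVP in the gas phase. Over the levels, the barrier in electronic energy above the separated molecules in the gas phase, always with the saddle point and the minima on both sides as optimised at B3LYP-D3(BJ)/def2-SVP, comes to 61.9 kcal/mol at B3LYP-D3(BJ)/def2-SVP, 76.3 kcal/mol at ωB97M-V/def2-TZVP and 74.5 kcal/mol at M06-2X/def2-TZVP. The blind forecast of 40.0 kcal/mol for the barrier in electronic energy above the separated molecules at M06-2X/def2-TZVP//B3LYP-D3(BJ)/def2-SVP in the gas phase lies 34.5 kcal/mol under the calculated value.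

Next comes the hydrogen in transit. On the side of N8, the optimised structures have N8-H9 at 1.03 Å at the product end of the path and N8-H9 at 1.12 Å at the transition state. The forecast of 1.30 Å for N8-H9 is 0.18 Å longer than the calculated value. On the side of N9, the path has H9-N9 at 1.03 Å at the reactant end of the path and H9-N9 at 1.52 Å at the transition state. The forecast of 1.30 Å for H9-N9 is 0.22 Å shorter than the calculated value.

The carbon framework comes next. Around C4, the path has C2-C4 at 1.55 Å at the reactant end of the path and C2-C4 at 2.36 Å at the transition state. Toward C1, the calculation has C2-C1 at 2.58 Å and C2-C1 at 1.54 Å at the product end of the path.

The remaining question is how far each bond has come at the saddle point, and for this the charges are IAO charges and the bond orders are of Wiberg's kind, in the IAO basis, at B3LYP-D3(BJ)/def2-SVP. Between the two molecules, partner B has given up 0.16 e of charge at the transition state, and partner A has taken up 0.16 e of charge at the transition state. In the ring, the saddle point carries a bond order of 0.24 for C2-C1 at the transition state and a bond order of 0.33 for C2-C4. C2-C1 has made 25% of its change in bond order, and C2-C4 has made 64% of its change in bond order. These two heavy-atom bonds are thus less evenly advanced than the forecaster expected, with C2-C4 ahead. On the hydrogen, N8-H9 has made 74% of its change in bond order, and H9-N9 has made 74% of its change in bond order. Along the path C2-C4 changes before C2-C1, and along the path H9-N9 changes before C2-C1. Along the path H9-N9 and N8-H9 change together. Over the whole ring, on average the four forming and breaking bonds stand at 59% of their change in bond order at the transition state, with a synchronicity of 0.81 at the transition state. The blind forecast that the transition state would be central holds: the saddle point is central.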